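`c1ccc([C:3]#[N+:7][CH2-:1])cc1.FC(F)(F)C[C:5]#[CH:4]`

Look at the labels and tell me: what has to be made and broken among C1, C3, C4 and C5? Here is the reaction as drawn: `c1ccc([C:3]#[N+:7][CH2-:1])cc1.FC(F)(F)C[C:5]#[CH:4]>>FC(F)(F)C[C:5]1=[CH:4][CH2:1][N:7]=[C:3]1c1ccccc1`.

As drawn, from left to right, this step is a 1,3-dipolar cycloaddition of a nitrile ylide to an alkyne.

Start on the left side. The nitrile ylide `[CH2-:1][N+:7]#[C:3]c1ccccc1` is an open chain: a phenyl ring on C3, a triple bond from C3 to N7, and a single bond from N7 to C1. Where are its formal charges? You find plus on N7 and minus on C1, and C1 carries two hydrogens. The alkyne `[CH:4]#[C:5]CC(F)(F)F` has its triple bond between C5 and C4. C4 stands at the end of the chain and carries one hydrogen; C5 carries a methylene group, and that methylene group carries a trifluoromethyl group.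

Now go to the right side, to `FC(F)(F)C[C:5]1=[CH:4][CH2:1][N:7]=[C:3]1c1ccccc1`. What is new there? C3-C5 forms and C1-C4 forms, and these two new bonds tie the two molecules into a five-membered ring with N7 as its one nitrogen. And what is gone? No pair of bonded atoms comes apart, but the multiple bonds are redrawn: C5-C4, triple in the alkyne, is double in the product, and the triple bond between carbon and nitrogen in the ylide appears as a double bond. The formal charges are gone as well, and you have a neutral molecule. What stands at the ends of the new bonds? C3-C5 joins the carbon bearing the phenyl ring to the carbon bearing the side chain, and C1-C4 joins a methylene carbon to a carbon bearing one hydrogen.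

By reaction energy is meant the difference between the separate, relaxed molecules of the two sides; the geometries come from B3LYP-D3(BJ)/def2-SVP and stay the same at both levels; the comparison is of electronic energies in the gas phase. For this step the calculation gives a reaction energy of -92.9 kcal/mol at B3LYP-D3(BJ)/def2-SVP and of -86.6 kcal/mol at B3LYP-D3(BJ)/def2-TZVP; the shift is +6.3 kcal/mol. For this class (296 counted steps), the shift has its median at +5.6 kcal/mol; +5.1 kcal/mol to +6.4 kcal/mol holds eight of ten; this step is among those counted and lies inside that span. With a further step of this class in hand, the class's rule gives that step's reaction energy at B3LYP-D3(BJ)/def2-TZVP as the one at B3LYP-D3(BJ)/def2-SVP plus 5.6 kcal/mol, usually to within 0.8 kcal/mol, that span's farthest reach from its median; such a margin covers the move from one level to the other and says nothing of the error left at the second. For this step the rule yields -92.9 kcal/mol plus 5.6 kcal/mol, that is -87.3 kcal/mol, against -86.6 kcal/mol at B3LYP-D3(BJ)/def2-TZVP; the two values lie 0.7 kcal/mol apart, inside the margin.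

How often such an estimate holds was counted on some computed cases of the class; for further cases it may hold less often.

This step's reaction energy is better taken from ωB97M-V/def2-TZVP, which on the same geometries gives -95.8 kcal/mol.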